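`N#Cc1ccc(-[n:8]2[n:7][n:6][c:9](C(F)(F)F)[n:1]2)cc1`

Let us start with what is on the board. The reactant is a five-membered ring of four nitrogens and one carbon. N8 carries a benzene ring, and that benzene ring has a cyano group para to N8. C9 carries a trifluoromethyl group. N1 stands between N8 and C9 and bears no substituent. On the other side of the ring, N7 is bonded to N8, N6 is bonded to C9, and N7 and N6 are bonded to each other. We write the whole step out: `N#Cc1ccc(-[n:8]2[n:7][n:6][c:9](C(F)(F)F)[n:1]2)cc1>>N#Cc1ccc([N-:8][N+:1]#[C:9]C(F)(F)F)cc1.[N:7]#[N:6]`.

The step drawn here, read from left to right, is a loss of dinitrogen from a 2,5-disubstituted tetrazole to a nitrile imine.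

Reading across the arrow, we count two bonds that break, C9-N6 and N8-N7. N7 and N6 leave the ring as a molecule of their own, joined by a triple bond as drawn. N8, N1 and C9 remain as an open chain. N1 keeps both its neighbours, N8 and C9. In the chain as drawn, N8 has a formal negative charge, N1 has a formal positive charge, and N1 and C9 are joined by a triple bond. The trifluoromethyl group stays on C9 on both sides of the arrow, and the benzene ring with its cyano group stays on N8.

Now we walk along the path from the reactant end. Unless something else is named, an energy here is an electronic energy at B3LYP-D3(BJ)/def2-SVP in the gas phase, and a barrier is counted from the minimum at the reactant end of the path. Bond orders are Wiberg bond orders in the IAO basis.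

We put a finger on C9-N6 and N8-N7. At 2% of the stretch of the path in which the bonds change the electronic energy at B3LYP-D3(BJ)/def2-SVP in the gas phase is 11.1 kcal/mol above the minimum at the reactant end of the path, with C9-N6 at 1.36 Å (bond order 1.29), N8-N7 at 1.47 Å (1.13).

Do C9-N6 and N8-N7 change together or one after the other? Along the path C9-N6 lags behind N8-N7. N8-N7 reaches half of its change at 26% of the stretch of the path in which the bonds change. C9-N6 reaches half of its change at 63% of that stretch.

Where does the transition state lie on that stretch? The transition state comes at 68% of that stretch. Judged by how far the bond changes have come, the transition state is late.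

How high does it stand? The calculation gives a 38.4 kcal/mol barrier in electronic energy above the minimum at the reactant end of the path at B3LYP-D3(BJ)/def2-SVP in the gas phase. Beside it stands a 46.9 kcal/mol barrier in electronic energy above the minimum at the reactant end of the path at ωB97M-V/def2-TZVP//B3LYP-D3(BJ)/def2-SVP in the gas phase.

And what shape does the whole path take? The path runs in two stages through a single transition state, with no minimum between them.

We go back to C9-N6 and N8-N7 on the far side of the saddle point. At 98% of the stretch of the path in which the bonds change the electronic energy at B3LYP-D3(BJ)/def2-SVP in the gas phase is 27.9 kcal/mol above the minimum at the reactant end of the path, with C9-N6 at 2.34 Å (bond order 0.09), N8-N7 at 2.55 Å (0.06). At 98% of that stretch the path is not yet at its end: the energy there lies 10.0 kcal/mol above the minimum at the product end of the path. The step as a whole comes out with a 17.9 kcal/mol reaction energy in electronic energy between the minima at the two ends of the path at B3LYP-D3(BJ)/def2-SVP in the gas phase.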